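Three groups stand on or beside the reacting atoms in `C=[C:2]1O[CH:9]=[C:8](N)[N:3]1N>>C=[C:2]1O[C@@H:9]1/[C:8](N)=[N:3]/N`: a methylene end doubly bonded to C2, an amino group on C8 and an amino group on N3. The bonds that change in this step: a carbon-carbon bond forms, a carbon-nitrogen bond breaks, a carbon-nitrogen single bond becomes a double bond and a carbon-carbon double bond becomes a single bond; the members of its class, steps that start from one molecule, drawn from two public data sets and recomputed here, share this pattern. In the steps of one class the same bonds change and the same ones share an atom; the members have at most 10 non-hydrogen atoms.

The reactant is one neutral molecule with a five-membered ring that runs from C2 through the ring oxygen to C9, then C8, then N3, and back to C2. C2 is bonded to the ring oxygen and to N3, and it carries the exocyclic double bond. C9 bears one hydrogen and the ring oxygen, and it is joined to C8 by the one carbon-carbon double bond of the ring. N3 has three single bonds: to C2, to C8 and to the nitrogen of its amino group. In the step, C2-C9 forms between two atoms that are both bonded to the ring oxygen. N3-C2 breaks, which opens the five-membered ring. N3-C8 rises to a double bond and C8-C9 drops to a single bond. At the saddle point the reacting atoms C2, C9, C8 and N3 form a ring of four atoms. The product `C=[C:2]1O[C@@H:9]1/[C:8](N)=[N:3]/N` has a new three-membered ring of C2, C9 and the oxygen; C9 now bears the open side chain through C8, and N3, outside any ring, bears the amino nitrogen and the double bond to C8.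

In this class one molecule passes through the saddle point; its barriers here are measured from the minimum at the reactant end of the path, at B3LYP-D3(BJ)/def2-SVP, gas phase, on that level's own geometries and harmonic frequencies. No vibration is ever at rest; what all of them keep at absolute zero is the zero-point energy, and its change enters the barrier. In electronic energy the barrier is 70.1 kcal/mol, with zero-point energy 67.2 kcal/mol: this step's correction comes to -2.9 kcal/mol. 194 of this class's steps give a median correction of -2.3 kcal/mol; their middle four fifths span -3.1 kcal/mol to -1.6 kcal/mol; the step told here lies inside that range. On a further step of the class take 2.3 kcal/mol off the electronic barrier and keep a margin of 0.8 kcal/mol: that held in at least four of five counted steps. For this step the median correction gives 67.8 kcal/mol, the computed barrier 67.2 kcal/mol: a gap of 0.6 kcal/mol, inside the margin.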